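The two reactions differ in one group and are drawn as `Br[c:9]1o[cH:5][cH:8][cH:7]1.c1cc(C[CH:3]=[O:2])co1>>Br[C@:9]12O[C@H:5]([CH:8]=[CH:7]1)[O:2][C@@H:3]2Cc1ccoc1` for the bromo member and `CO[c:9]1o[cH:5][cH:8][cH:7]1.c1cc(C[CH:3]=[O:2])co1>>CO[C@:9]12O[C@H:5]([CH:8]=[CH:7]1)[O:2][C@@H:3]2Cc1ccoc1` for the methoxy member. Each starts from a furan ring, `Br[c:9]1[cH:7][cH:8][cH:5]o1` or `CO[c:9]1[cH:7][cH:8][cH:5]o1`, and the aldehyde `[O:2]=[CH:3]Cc1ccoc1`. The varied group stands on C9, a ring carbon bonded to the ring oxygen. C5, at the other end of the same ring oxygen, carries a hydrogen. In the aldehyde, C3 carries a hydrogen and a methylene group that links it to a second furan ring, and O2 carries no substituent. C9-C3 and C5-O2 form, so the varied group sits directly on an atom that gains a bond. C3-O2 drops to a single bond, as do C9-C7 and C8-C5, and C7-C8 rises to a double bond.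

The forecaster reasoned that an aldehyde carbonyl would depend on how readily the furan gives up electron density. It reasoned that the lone pairs of the methoxy group would help the ring to do so. The forecaster thought that the bromo group would leave the ring closer to an ordinary furan. The forecaster concluded that the methoxy member would have the lower barrier by a clear margin.

Unless the sentence names something else, read every energy as electronic energy at ωB97M-V/def2-TZVP on geometries from B3LYP-D3(BJ)/def2-SVP in the gas phase and every barrier as measured from the separated molecules. On the ranking of the two barriers: the blind forecast that the methoxy member would have the lower barrier does not hold: the barrier in electronic energy above the separated molecules at ωB97M-V/def2-TZVP//B3LYP-D3(BJ)/def2-SVP in the gas phase for the bromo member, 22.2 kcal/mol, is lower than that for the methoxy member, 24.5 kcal/mol. The blind forecast of 3.0 kcal/mol for the gap by which the methoxy member would lie below the other, both barriers taken in electronic energy above the separated molecules at ωB97M-V/def2-TZVP//B3LYP-D3(BJ)/def2-SVP in the gas phase, came out 5.3 kcal/mol too large. Put from one member to the other, the barrier in electronic energy above the separated molecules at ωB97M-V/def2-TZVP//B3LYP-D3(BJ)/def2-SVP in the gas phase of the bromo member lies 2.3 kcal/mol below that of the methoxy member.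

Each member has an endo transition state, with the reacting atoms in a ring of six atoms. By bond order is meant the Wiberg bond order in the IAO basis, by charge the IAO charge, at B3LYP-D3(BJ)/def2-SVP. The group stands on C9. The bond to ask about is therefore C9-C3, with C5-O2 as its partner. For the bromo member, C9-C3 is further along than C5-O2 at the transition state of the bromo member. The evenness of the two forming bonds is expressed by the synchronicity: the synchronicity at the transition state of the bromo member, 0.77, is smaller than that at the transition state of the methoxy member, 0.85. At the atom that bears the group, the charge on C9 at the transition state of the methoxy member, 0.33 e, is more positive than that at the transition state of the bromo member, 0.09 e. The carbonyl carbon is the atom that C9 bonds to, and there the charge on C3 at the transition state of the bromo member, 0.14 e, is more positive than that at the transition state of the methoxy member, 0.11 e. At the carbonyl oxygen, the charge on O2 at the transition state of the methoxy member, -0.47 e, is more positive than that at the transition state of the bromo member, -0.50 e. Across the remaining measures of the saddle point, the two members are about the same in the mean share of their change in bond order that the two forming bonds have made and the charge on C5, all at the transition state. On its place along the path, the transition state is central in both members. At the product end of the step, the reaction energy in electronic energy between the separate, relaxed molecules of the two sides at ωB97M-V/def2-TZVP//B3LYP-D3(BJ)/def2-SVP in the gas phase for the methoxy member, -1.7 kcal/mol, and that for the bromo member, -1.7 kcal/mol, are about the same. Finally, the barrier in electronic energy above the separated molecules at B3LYP-D3(BJ)/def2-SVP in the gas phase for the bromo member, 20.2 kcal/mol, is lower than that for the methoxy member, 21.7 kcal/mol.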